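Both paths start from the same pair of molecules: the dipole `C[C:6]#[N+:8][S-:1]` and the imine `C/[CH:4]=[N:9]/C`. In the dipole, C6 bears a methyl group and is triply bonded to N8, and N8 carries S1 at the end of the chain. In the imine, C4 bears a methyl group and a hydrogen, N9 bears a methyl group, and C4 and N9 are joined by a double bond. Whichever way the two molecules meet, C6 and S1 each take one atom of the imine. Each product as drawn holds a five-membered ring with the same three methyl groups on it. In each product C4-N9 drops to a single bond, and C6-N8 is drawn as a double bond in place of the triple bond. So far the two paths are alike.

The fork lies in which end of the dipole meets which end of the imine. The carbon to dipole carbon path: this way round is one of two ways in which these two partners could add; calculation alone does not settle which way such partners take in an experiment. Here C6-C4 forms and S1-N9 forms, as drawn in `C[C:6]#[N+:8][S-:1].C/[CH:4]=[N:9]/C>>C[C:6]1=[N:8][S:1][N:9](C)[C@H:4]1C`, and the product is `C[C:6]1=[N:8][S:1][N:9](C)[C@H:4]1C`. On the carbon to dipole sulfur path the pairing swaps: C6-N9 forms and S1-C4 forms, as drawn in `C[C:6]#[N+:8][S-:1].C/[CH:4]=[N:9]/C>>C[C:6]1=[N:8][S:1][C@@H:4](C)[N:9]1C`, and the product is `CC1=NS[C@@H](C)N1C`. One ring thus has sulfur between two nitrogens, and the other has sulfur between nitrogen and carbon. Two questions come up at once for anyone planning this addition. What do the two transition states look like? How high is each barrier?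

Start with the geometry of the two saddle points. The optimised structures show 2.10 Å for C6-C4 and 2.57 Å for S1-N9 at the transition state of the carbon to dipole carbon path, and 2.05 Å for C6-N9 and 2.89 Å for S1-C4 at the transition state of the carbon to dipole sulfur path. These are the distances to hold in mind while the energies come in.

For the energies, the level is ωB97M-V/def2-TZVP//B3LYP-D3(BJ)/def2-SVP in the gas phase and the energies are given in electronic energy, unless something else is named; a barrier is counted from the separated molecules. Setting the two paths side by side, from the carbon to dipole carbon path to the carbon to dipole sulfur path the barrier in electronic energy above the separated molecules at ωB97M-V/def2-TZVP//B3LYP-D3(BJ)/def2-SVP in the gas phase goes down by 15.6 kcal/mol, from 18.9 kcal/mol to 3.3 kcal/mol. The carbon to dipole sulfur path is favoured over the carbon to dipole carbon path, of the paths computed. What about the products at the end of each path? The reaction energy in electronic energy between the separate, relaxed molecules of the two sides at ωB97M-V/def2-TZVP//B3LYP-D3(BJ)/def2-SVP in the gas phase on the carbon to dipole sulfur path, -45.8 kcal/mol, is lower than that on the carbon to dipole carbon path, -35.1 kcal/mol. What do the geometry calculations alone give for the barriers? The barrier in electronic energy above the separated molecules at B3LYP-D3(BJ)/def2-SVP in the gas phase on the carbon to dipole sulfur path, -0.5 kcal/mol, is lower than that on the carbon to dipole carbon path, 13.3 kcal/mol.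

Back to the saddle points. For the bond changes, the bond orders are of Wiberg's kind, in the IAO basis, at B3LYP-D3(BJ)/def2-SVP. The transition state is early in both paths. How much of their change have the two forming bonds made by then? The mean share of their change in bond order that the two forming bonds have made at the transition state of the carbon to dipole carbon path, 35%, is larger than that at the transition state of the carbon to dipole sulfur path, 23%. And how evenly do the two forming bonds share that change? The synchronicity at the transition state of the carbon to dipole sulfur path, 0.81, is smaller than that at the transition state of the carbon to dipole carbon path, 0.88. Does the share of change in bond order at the transition state go along with the barrier here?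

In this pair the lower barrier in electronic energy above the separated molecules at ωB97M-V/def2-TZVP//B3LYP-D3(BJ)/def2-SVP in the gas phase goes with the smaller mean share of their change in bond order that the two forming bonds have made at the transition state.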